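Look at the drawing with me, and start with the groups at the reacting atoms: `C1COC(C[C:1]#[CH:5])O1.C[S:2][OH:7]>>C[S@@:2](/[CH:5]=[CH:1]/CC1OCCO1)=[O:7]`. On the left, a methylene group stands next to C1 and a hydrogen sits on C5, while the other molecule has a methyl group on S2 and H7 on O7. As drawn, from left to right, this step is a syn addition of a sulfenic acid to an alkyne over five centres, giving the vinyl sulfoxide.

What are the molecules? The molecule `[CH:5]#[C:1]CC1OCCO1` is a terminal alkyne, and C1 and C5 are its two triple-bonded carbons. Its methylene group is bonded to a ring carbon that stands between two oxygens. That ring is a dioxolane, with five members. The molecule `CSO` is the sulfenic acid of this step. On the right you have one molecule, `C[S@](=O)/C=C/CC1OCCO1`, the vinyl sulfoxide.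

Which bonds are new? C1-H7 forms, and C5-S2 forms. Which bond is gone? O7-H7 breaks. And the bond between the two carbons? C1-C5 is drawn triple on the left and double on the right. The sulfur-oxygen bond is drawn single on the left and double on the right. Where does H7 stand on the new double bond? The former H7 on C1 and S2 on C5 are drawn on the same side, and the methylene group stands across from S2. The sulfur of the product is a stereocentre, drawn with one definite configuration.

A single level serves throughout, B3LYP-D3(BJ)/def2-SVP in the gas phase, for geometries and harmonic frequencies too; throughout this class two molecules become one; each reaction energy is the difference between the separate, relaxed molecules of the two sides: what the product side has, less what the reactant side has. For this step the calculation gives a reaction energy of -27.4 kcal/mol in electronic energy and of -24.3 kcal/mol with zero-point energy: its correction is +3.1 kcal/mol. Joining two molecules into one turns part of their free motion into vibrations; each vibration holds zero-point energy even at absolute zero, and the product side carries more of that energy. Whatever the class, over 22,029 computed steps in which two molecules become one, the largest with 28 non-hydrogen atoms, the middle one of the corrections is +4.5 kcal/mol; four in five stay between +3.4 kcal/mol and +5.6 kcal/mol; so a step of no known class is estimated by its electronic reaction energy plus 4.5 kcal/mol, with 1.1 kcal/mol as the margin. That margin comes from the classes counted, most of them cycloadditions, and holds less often outside them. The 289 steps counted for this class have their median correction at +2.9 kcal/mol, and four in five of the corrections lie between +2.7 kcal/mol and +3.1 kcal/mol; the step told here stands at the upper end of that range. To estimate the reaction energy with zero-point energy of a further step of this class, add 2.9 kcal/mol to its electronic reaction energy and allow 0.2 kcal/mol, as far as that range reaches from the median; the margins told here describe the correction's spread, not the reaction energy's accuracy. Here the rule by the count of molecules yields -22.9 kcal/mol and the calculation -24.3 kcal/mol: a gap of 1.4 kcal/mol, outside that rule's margin of 1.1 kcal/mol. The class's rule, worked likewise: -27.4 kcal/mol plus 2.9 kcal/mol gives -24.5 kcal/mol, 0.2 kcal/mol from the computed -24.3 kcal/mol, inside the class's margin of 0.2 kcal/mol; on this step the class's rule is the closer of the two.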